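I start with what is drawn. The ylide of the cyano member is `[CH2-:7]/[N+:1](C)=[CH:9]/C#N`, that of the methyl member is `[CH2-:7]/[N+:1](C)=[CH:9]/C`, and both meet the same alkyne, `C[C:6]#[C:3]Br`. The ylide has two carbon ends on N1. C7 is a bare methylene end. C9 carries the group that varies. On the alkyne, C3 bears the bromine and C6 bears a methyl group. C9-C3 forms and C7-C6 forms, and a ring closes to give `CC1=C(Br)[C@@H](C#N)N(C)C1` or `CC1=C(Br)[C@H](C)N(C)C1`. The one change sits directly on an atom that gets a new bond.

What would one expect from that alone? The forecaster reasoned that the cyano group would take up negative charge from the ylide and would push its filled frontier orbital down. It reasoned that the alkyne would be roughly neutral, so that this filled orbital would be the one that counts. The forecaster also thought that bending at C9 would cost conjugation with the cyano group. The methyl group was expected to leave the ylide more reactive. The forecaster expected the methyl member to have the lower barrier.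

I need an energy convention now: energies are given in electronic energy at ωB97M-V/def2-TZVP//B3LYP-D3(BJ)/def2-SVP in the gas phase, unless something else is named, and a barrier is counted from the separated molecules. On which member: the blind forecast that the methyl member would have the lower barrier holds: the barrier in electronic energy above the separated molecules at ωB97M-V/def2-TZVP//B3LYP-D3(BJ)/def2-SVP in the gas phase for the cyano member, 4.2 kcal/mol, is higher than that for the methyl member, -1.6 kcal/mol. The distance between the two barriers comes next, and the barrier in electronic energy above the separated molecules at ωB97M-V/def2-TZVP//B3LYP-D3(BJ)/def2-SVP in the gas phase of the methyl member lies 5.8 kcal/mol below that of the cyano member. The blind forecast of 3.0 kcal/mol for the gap by which the methyl member would lie below the other, both barriers taken in electronic energy above the separated molecules at ωB97M-V/def2-TZVP//B3LYP-D3(BJ)/def2-SVP in the gas phase, came out 2.8 kcal/mol too small.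

Now I go to the saddle points, bond by bond. One convention before that: by bond order is meant the Wiberg bond order in the IAO basis, by charge the IAO charge, at B3LYP-D3(BJ)/def2-SVP. I take the bond at the changed carbon, where C9-C3 at the transition state of the cyano member, 2.51 Å, is shorter than that bond at the transition state of the methyl member, 2.72 Å. At the methylene end, C7-C6 at the transition state of the cyano member, 2.46 Å, is shorter than that bond at the transition state of the methyl member, 2.74 Å. Within the cyano member, C7-C6 and C9-C3 are about equally far along at the transition state of the cyano member. Within the methyl member, C9-C3 and C7-C6 are about equally far along at the transition state of the methyl member. As to position on the path, the transition state is early in both members.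

I move on to where the step ends: the reaction energy in electronic energy between the separate, relaxed molecules of the two sides at ωB97M-V/def2-TZVP//B3LYP-D3(BJ)/def2-SVP in the gas phase for the methyl member, -98.8 kcal/mol, is lower than that for the cyano member, -82.7 kcal/mol.

Charges remain. At the carbon that bears the group, the charge on C9 at the transition state of the methyl member, -0.15 e, is more positive than that at the transition state of the cyano member, -0.19 e. On the alkyne side, the charge on C3 at the transition state of the cyano member, -0.23 e, and that at the transition state of the methyl member, -0.24 e, are about the same. At the other ylide end, the charge on C7 at the transition state of the cyano member, -0.24 e, is more positive than that at the transition state of the methyl member, -0.36 e. Which charge goes along with the barrier in this pair?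

In this pair the lower barrier in electronic energy above the separated molecules at ωB97M-V/def2-TZVP//B3LYP-D3(BJ)/def2-SVP in the gas phase goes with the more negative charge on C7 at the transition state.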